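Which bonds have to change in `CC(C)[C:1](=O)[O:9]/[CH:5]=[N:3]/C>>CC(C)[C:1](=O)[N:3](C)[CH:5]=[O:9]`, and between which atoms?

As drawn, from left to right, this step is a Mumm rearrangement.

The bond to be made is N3-C1 and the bond to be broken is O9-C1, with one molecule on either side. The two sides hold the same atoms, so nothing enters or leaves. The reactant `C/[N:3]=[CH:5]/[O:9][C:1](=O)C(C)C` is an open chain in which the carbonyl carbon C1, with its isopropyl group, is joined to O9. O9 in turn is joined to C5, the carbon that bears one hydrogen, and C5 is joined by a double bond to N3, which carries a methyl group. C1 and N3 stand at the two ends of the chain C1, O9, C5, N3, and the new bond joins those ends. The product `CC(C)[C:1](=O)[N:3](C)[CH:5]=[O:9]` is an imide, an open chain in which N3 is bonded to two carbonyl carbons, C1 and C5. In the same step C5-O9 rises to a double bond, which gives C5 a carbonyl oxygen in O9, and C5-N3 drops to a single bond.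

The geometries, the harmonic frequencies and the energies all come from one level, B3LYP-D3(BJ)/def2-SVP in the gas phase; the class is one in which one molecule becomes another; both reaction energies are differences between the reactant and the product, each at its lowest located minimum, product side less reactant side. A correction of +1.2 kcal/mol leads from this step's reaction energy of -21.2 kcal/mol in electronic energy to -20.0 kcal/mol with zero-point energy. With the count of molecules unchanged no vibration is won from free motion or lost to it; each vibration holds zero-point energy even at absolute zero, and the correction comes from how stiff the vibrations are on either side. For the 14,077 computed steps of whatever class in which one molecule becomes another, the largest with 26 non-hydrogen atoms, the corrections centre on a median of 0.0 kcal/mol, with four in five between -0.9 kcal/mol and +1.8 kcal/mol; for any such step of a class not counted here the electronic reaction energy stands as the estimate; margin 1.8 kcal/mol. Set apart as this class, 147 counted steps show a median correction of +0.9 kcal/mol, with +0.4 kcal/mol to +1.1 kcal/mol for four in five; the step told here stands over that range. The finer rule puts the reaction energy with zero-point energy of a further step of the class at its electronic reaction energy plus 0.9 kcal/mol, margin 0.5 kcal/mol, as far as that range reaches from the median; what the margin covers is the correction's spread, not the error of a reaction energy. On this step the coarser rule adds nothing: -21.2 kcal/mol against -20.0 kcal/mol computed, 1.2 kcal/mol apart, inside the coarser rule's margin of 1.8 kcal/mol. The class's rule on this step: -21.2 kcal/mol plus 0.9 kcal/mol gives -20.3 kcal/mol, 0.3 kcal/mol from the computed -20.0 kcal/mol, inside the class's margin of 0.5 kcal/mol; the nearer estimate is the class's; a step beyond the end of the class's range that lies nearer the median can still lie inside the class's margin, which is that range's longer side.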